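The question is how high the barrier is for the step `c12c(c(cc(c2)O)O)c(c(-c2ccc(O)c([CH:5]=[O:1])c2)co1)=O.C1OC[CH:3]=[C:6]([N:2]2[C@@H](CCC2)[C:4](=O)[OH:7])C1>>C1CC[C@@H]([C:4](=O)[O-:7])/[N+:2]1=[C:6]1\[C@@H:3]([C@@H:5]([OH:1])c2cc(-c3coc4c(c3=O)c(O)cc(O)c4)ccc2O)COCC1`, and how long C5-C3 and O1-H7 are at the saddle point.

The forecaster thought of the carboxylic acid as an internal proton donor. The forecaster pictured C3 attacking C5 as H7 shifted from O7 to O1.

In kind, the step is an addition of a proline enamine to an aldehyde.

Read off the drawn structures, C5 is the aldehyde carbon and carries O1. C3 is the ring carbon double-bonded to C6, and C6 carries N2 of the proline ring. C4 is the carboxyl carbon, with H7 on O7. Two bonds form, C5-C3 and O1-H7, and H7-O7 breaks. C6-C3 turns into a single bond, N2-C6 becomes a double bond and O1-C5 becomes single. In the product N2 bears a positive charge and O7 a negative one.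

The forecaster argued that charge separation would be costly in the gas phase. The forecaster reasoned that the proton should move with the formation of C5-C3. Without that transfer a bare alkoxide would develop on O1, and that would be very unfavourable. The forecaster concluded that the event should be concerted but asynchronous. The forecaster expected the proton past the midpoint toward O1 in the transition structure. The transition state should be fairly late because the zwitterionic product would be poorly stabilised in the gas phase. The forecaster inferred from this a value for each of C5-C3 and O1-H7.

The ring oxygen of the pyranone should slightly reduce the nucleophilicity of the enamine. The ortho hydroxyl should lower the electrophilicity of the aldehyde. The forecaster reasoned that attraction between the two partners would offset much of the intrinsic barrier. The net electronic barrier should therefore stay positive.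

The neural network potential OrbMol v2 supplied both geometries and energies. For the energies, gas-phase electronic energy is meant, counted from the separated molecules.

For the drawn step the computation returns a 7.3 kcal/mol barrier. The blind forecast of 5.0 kcal/mol for the barrier was 2.3 kcal/mol too low. Next comes a -6.4 kcal/mol reaction energy between the separated, relaxed molecules of the two sides. The path was traced from one starting conformer.

Now the geometry. GFN2-xTB provided the bond orders, of Wiberg's kind.

At the saddle point the new carbon-carbon bond shows C5-C3 measuring 2.13 Å at the saddle. The guess of 1.95 Å for C5-C3 lay 0.18 Å too short. This bond has a C5-C3 bond order of 0.37, and the product side has C5-C3 measuring 1.60 Å in the path's last minimum.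

In the enamine unit the saddle point has a C6-C3 bond order of 1.34 at the transition state and an N2-C6 bond order of 1.39. At the aldehyde oxygen and the carboxyl group it has an O1-C5 bond order of 1.36 and an O7-C4 bond order of 1.34.

The proton remains. In the reactant the acid has H7-O7 of length 0.98 Å at the reactant end, and the product has an O1-H7 distance of 0.99 Å in the path's last minimum. The saddle point has an H7-O7 bond order of 0.33 in the transition structure and an O1-H7 bond order of 0.50. O1-H7 at the saddle point, 1.14 Å, is shorter than H7-O7, 1.27 Å. The blind forecast of 1.20 Å for O1-H7 at the saddle came out 0.06 Å too long. The potential imitates ωB97M-V with def2-TZVPD. The energy of the saddle point was lowered by three tenths of a kcal/mol, a shift fitted to DFT on similar steps. Zero-point energy is missing from the electronic energies, while a hydrogen moves in this step.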